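How far along its path does the saddle point of `[BH3-:6][NH3+:8].FC(F)(F)c1ccc([N:4]=[CH2:7])cc1>>[BH2:6][NH2:8].FC(F)(F)c1ccc([NH:4][CH3:7])cc1` lie, and where does that place this step among its like?

Let us start with the bonds that have to be made and broken. H8-N4 and H6-C7 form, and H8-N8 and B6-H6 break. As drawn, from left to right, this step is a transfer of two hydrogens from an amine borane to an imine.

Now take the two partners one at a time, and keep the labels in view. The amine borane is `[BH3-:6][NH3+:8]`. Its boron and its nitrogen carry hydrogens and nothing else: B6 has three of them, H6 among these, and N8 has three, H8 among these. As drawn, B6 bears a formal negative charge and N8 a formal positive one, and the bond B6-N8 links the two atoms.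

The imine is `[CH2:7]=[N:4]c1ccc(C(F)(F)F)cc1`. Its carbon C7 is a methylene end, with two hydrogens and a double bond to N4. The nitrogen N4 has no hydrogen of its own. Its remaining bond goes to a benzene ring, and that ring carries the trifluoromethyl group para to N4. The trifluoromethyl group therefore sits on the ring and on neither of the two reacting imine atoms, and the ring is the one group attached to them that is anything other than hydrogen.

Next, follow each hydrogen across. H8 leaves N8 and arrives at N4, passing from one nitrogen to another. H6 leaves B6 and arrives at C7, passing from boron to carbon. Each end of the imine bond receives one hydrogen, and each end of the boron-nitrogen bond gives one up. C7-N4 drops to a single bond.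

Now read the products. The imine has become `[CH3:7][NH:4]c1ccc(C(F)(F)F)cc1`: N4 holds the former H8, the ring and C7, and C7, with H6 added to its two hydrogens, is now a methyl group. The amine borane has become `[BH2:6][NH2:8]`: B6 and N8 keep two hydrogens each, and the drawing shows neither atom with a formal charge. B6-N8 is drawn as a single bond on both sides of the arrow.

How far a bond has come means the share that it has made of its change in Wiberg bond order between the path's two ends; energies are electronic, at B3LYP-D3(BJ)/def2-SVP, in the gas phase, counted from the complex of the two partners. 12.1 kcal/mol is the barrier, -31.5 kcal/mol the reaction energy. The saddle point has H8-N4 at 1.48 Å (bond order 0.28), H6-C7 at 1.40 Å (bond order 0.43), H8-N8 at 1.15 Å (bond order 0.61) and B6-H6 at 1.38 Å (bond order 0.51). On the mean the four forming and breaking bonds have come 35% of their way at the saddle point; the 82 steps of its class computed alike show a median of 38%, eight of ten between 35% and 40%: this step lies at the lower edge of that span, within a point of its end. Halved at the median of their reaction energies, -20.6 kcal/mol, these steps show a median of 38% at the saddle points of the more downhill half and of 38% in the other half: within a point of each other: in this class the two halves do not part; this step is of the more downhill half. The 167 classes computed alike, cut in three by their median reaction energies: in the most downhill third (-107.9 kcal/mol to -35.0 kcal/mol) the classes' saddle points lie at a median of 26%, in the middle third at 39%, in the third at the uphill end (-7.8 kcal/mol to +38.4 kcal/mol) at 51%; this step's class, at -20.6 kcal/mol, is of the middle third; for related steps textbooks know this direction, the more downhill the earlier the saddle point, as the Hammond postulate. On a next step of this step's class allow for 3 points to either side of the class's median: eight of ten or more of its steps lie within that.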